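I begin with the reaction as drawn: `[CH:5]#[N+:3][S-:7].c1ccc([C:9]2=[CH:1]CCC2)nc1>>c1ccc([C@:9]23CCC[C@H:1]2[S:7][N:3]=[CH:5]3)nc1`.

At first sight the forecaster thought of a reactive and unstable dipole meeting an ordinary alkene. I hold that thought and read the drawing.

As drawn, from left to right, this step is a 1,3-dipolar cycloaddition of a nitrile sulfide to an alkene.

Partner A is `[CH:5]#[N+:3][S-:7]`, which bears N3, C5 and S7, and partner B is `[CH:1]1=[C:9](c2ccccn2)CCC1`, which bears C1 and C9.

In partner A, N3 stands between C5 and S7. C5-N3 is drawn triple there and double in the product. In partner B, C9 carries the pyridyl group and C1 carries a hydrogen. The double bond between them sits in a five-membered carbon ring. C5-C9 forms. S7-C1 forms. C9-C1 drops to a single bond. The new ring of the product has five members. I commit to that reading and move on.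

Now the barrier. The forecaster reasoned that a small frontier orbital gap should keep the intrinsic barrier down. It reasoned that C5 would pay a price on its approach to the fully substituted C9. The pyridyl group should give part of that price back through conjugation with the double bond. The forecaster concluded with one figure from that balance.

Next, the two distances at the transition state. The forecaster reasoned that C5-C9 should be the more advanced bond, since it mistook the carbon end of the dipole for the more electron-rich end, which in a nitrile sulfide is the sulfur, and since carbon bonds should be short. It reasoned that S7-C1 should trail well behind, since a large soft sulfur should end in a longer bond.

Then the position of the transition state. The forecaster expected a strongly exothermic step, with two new sigma bonds paid for by one pi bond in each partner. It concluded that the transition state should lie early, with both forming bonds still long.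

I turn to the calculation. Unless something else is named, an energy here is an electronic energy at ωB97M-V/def2-TZVP on geometries from B3LYP-D3(BJ)/def2-SVP in the gas phase, and a barrier is counted from the complex of the two partners.

How high is the climb? For this step the calculation gives a barrier in electronic energy above the complex of the two partners at ωB97M-V/def2-TZVP//B3LYP-D3(BJ)/def2-SVP in the gas phase that comes to 14.9 kcal/mol.

The blind forecast of 13.0 kcal/mol for the barrier in electronic energy above the complex of the two partners at ωB97M-V/def2-TZVP//B3LYP-D3(BJ)/def2-SVP in the gas phase lies 1.9 kcal/mol under the calculated value and counts as a hit.

The whole step carries a reaction energy of -44.1 kcal/mol in electronic energy between the minima at the two ends of the path at ωB97M-V/def2-TZVP//B3LYP-D3(BJ)/def2-SVP in the gas phase.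

What does the saddle point look like? The optimised structure has a single imaginary frequency of 360i cm-1, and the path has a single stage.

I take the carbon-carbon contact now. Here I find C5-C9 measuring 2.22 Å at the transition state.

The forecast of 2.25 Å for C5-C9 is 0.03 Å longer than the calculated value and counts as a hit.

Next comes C5-C9 measuring 1.53 Å at the product end of the path.

What does the sulfur side do? There I find S7-C1 measuring 2.76 Å at the transition state.

The forecast of 2.55 Å for S7-C1 is 0.21 Å shorter than the calculated value.

Beside it I set S7-C1 measuring 1.86 Å at the product end of the path.

I look at the motion across the saddle point. Of the stretching of the two forming bonds in the imaginary mode, C5-C9 makes up 79%.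

Now the electrons. The charges are IAO charges and the bond orders are of Wiberg's kind, in the IAO basis, at B3LYP-D3(BJ)/def2-SVP.

The sulfur end shows -0.13 e on S7 at the reactant end of the path and -0.01 e on S7 at the transition state. The carbon end shows -0.07 e on C5 at the reactant end of the path and -0.03 e on C5 at the transition state. Across the two partners I note a net charge of -0.01 e on partner A at the transition state and a net charge of 0.01 e on partner B at the transition state.

I go to the bonds themselves. The bond order of C5-C9 at the transition state, 0.27, and that of S7-C1, 0.26, are about the same. The two drawn multiple bonds show a C5-N3 bond order of 2.25 at the transition state and a C9-C1 bond order of 1.52.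

How far has the step come? The two forming bonds have made 28% of their change in bond order on average. At the transition state, C5-C9 and S7-C1 are about equally far along, with a synchronicity of 1.00 at the transition state.

On the position along the path, the blind forecast that the transition state would be early holds: this is an early transition state.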